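What has to happen to the bonds in `O=C[C:2]1([C:9](=O)[N:4]=[N+:1]=[N-:6])CC1>>[N:6]#[N:1].O=C[C:2]1([N:4]=[C:9]=O)CC1`, and how high is the barrier of this step?

C2-N4 has to form, while C2-C9 and N4-N1 have to break. As drawn, from left to right, this step is a Curtius rearrangement.

Start with the reactant, `O=C[C:2]1([C:9](=O)[N:4]=[N+:1]=[N-:6])CC1`. It is an acyl azide built on a three-membered carbon ring: C2 is a ring atom, and its two ring neighbours are unlabelled methylene carbons. Besides those two, C2 bears a formyl group and the carbonyl carbon C9, so C2 carries no hydrogen. C9 holds a doubly bonded oxygen and is joined by a single bond to N4, the inner nitrogen of the azide chain. That chain runs N4, N1, N6: N4 is double-bonded to N1, which carries the formal positive charge, and N1 is double-bonded to N6, which carries the formal negative charge.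

Now the changes. The chain comes apart at N4-N1, and N1 and N6 leave as dinitrogen, `[N:6]#[N:1]`. N1-N6 rises to a triple bond, and neither atom carries a formal charge any more. The carbon fragment is the isocyanate `O=[C:9]=[N:4][C:2]1(C=O)CC1`. C2-N4 is its new bond, and C9-N4 rises to a double bond. C9 now bears N4 and its oxygen, each by a double bond, and N4 bears C2 and C9. The formyl group and the three-membered ring stay on C2 as they were.

The geometries come from B3LYP-D3(BJ)/def2-SVP; the barriers, electronic energies in the gas phase, count from the reactant at its lowest located minimum. This step's barrier is 40.3 kcal/mol at B3LYP-D3(BJ)/def2-SVP and 31.7 kcal/mol at ωB97M-V/def2-TZVP: it moves by -8.6 kcal/mol. That move has a median of -8.0 kcal/mol in its class (203 steps computed alike) and runs from -9.1 kcal/mol to -7.2 kcal/mol in eight of ten: this step lies inside that span. In eight of ten or more of these steps the class's median, added to the barrier at B3LYP-D3(BJ)/def2-SVP, gave the barrier at ωB97M-V/def2-TZVP to within 1.1 kcal/mol: on a next step of the class computed alike allow for that much. For this step the sum is 32.3 kcal/mol and the barrier at ωB97M-V/def2-TZVP 31.7 kcal/mol: 0.6 kcal/mol apart, within the allowance.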